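Let us begin with what the forecaster could see, and what it could not. It had the structures, the bonds that change, the level and the medium. It had no computed number of any kind. So put yourself in its seat and look at what it looked at.

Here is the step as drawn: `O=S(=O)(c1ccccc1)[N:1]=[N+:9]=[N-:7].C[C:4]#[C:2]Br>>C[c:4]1[n:7][n:9][n:1](S(=O)(=O)c2ccccc2)[c:2]1Br`.

As drawn, from left to right, this step is a 1,3-dipolar cycloaddition of an azide to an alkyne.

Partner A is `[N-:7]=[N+:9]=[N:1]S(=O)(=O)c1ccccc1`, which bears N1, N7 and N9, and partner B is `C[C:4]#[C:2]Br`, which bears C2 and C4.

What can you read off the drawing? N1 carries the sulfonyl group with its phenyl ring and stands at one end of a chain of three nitrogens. N9 sits in the middle of that chain and N7 at its other end. C2 carries the bromine, C4 carries the methyl group, and the two carbons share a triple bond. On the right of the arrow a five-membered ring has closed. N1-C2 forms and N7-C4 forms. The sulfonyl group stays on N1, the bromine stays on C2 and the methyl group stays on C4.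

Now, what would somebody make of that with no computer at hand? The forecaster reasoned that the sulfonyl group would pull electron density out of the whole azide and would leave N7 as the electrophilic end. On the alkyne, C4 should be the nucleophilic carbon and C2 should be the electron-poor end. The forecaster concluded that N7-C4 would be the shorter of the two forming bonds at the transition state and that N1-C2 would be the longer one. And the height of the barrier? The forecaster thought that the sulfonyl group would activate partner A and that the bromine would activate partner B. It expected the barrier to sit somewhat lower on that account. How far along the path should the transition state lie? The forecaster judged that a strongly exothermic step would still need real bond formation before the new ring paid anything back, and it concluded that the transition state would be central.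

Now turn to the calculation, and keep the conventions in mind: what follows is electronic energy at ωB97M-V/def2-TZVP on geometries from B3LYP-D3(BJ)/def2-SVP in the gas phase wherever nothing else is named, with each barrier counted from the separated molecules. How high is the barrier, then? With the saddle point and the minima on both sides kept as optimised at B3LYP-D3(BJ)/def2-SVP, the barrier in electronic energy above the separated molecules in the gas phase comes to 16.2 kcal/mol at B3LYP-D3(BJ)/def2-SVP, 21.4 kcal/mol at M06-2X/6-31G(d), 19.8 kcal/mol at PBE0-D3(BJ)/def2-TZVP, 25.2 kcal/mol at ωB97X-D/def2-TZVP and 22.3 kcal/mol at ωB97M-V/def2-TZVP. The blind forecast of 22.0 kcal/mol for the barrier in electronic energy above the separated molecules at ωB97M-V/def2-TZVP//B3LYP-D3(BJ)/def2-SVP in the gas phase was 0.3 kcal/mol too low, which counts as a hit.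

What about the balance of the whole step? Between its two sides the calculation has a reaction energy of -64.4 kcal/mol in electronic energy between the separate, relaxed molecules of the two sides at ωB97M-V/def2-TZVP//B3LYP-D3(BJ)/def2-SVP in the gas phase.

Next, look at the frontier orbitals of the two molecules. Partner B brings the HOMO of partner B at -6.9 eV at B3LYP-D3(BJ)/def2-SVP, and partner A brings the LUMO of partner A at -2.2 eV at B3LYP-D3(BJ)/def2-SVP. The other pairing joins the HOMO of partner A at -7.8 eV at B3LYP-D3(BJ)/def2-SVP and the LUMO of partner B at 0.3 eV at B3LYP-D3(BJ)/def2-SVP. Which pairing is the closer one? The gap from the HOMO of partner A to the LUMO of partner B at B3LYP-D3(BJ)/def2-SVP, 8.1 eV, is larger than the gap from the HOMO of partner B to the LUMO of partner A at B3LYP-D3(BJ)/def2-SVP, 4.7 eV.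

Go now to the saddle point and take the two new bonds one at a time. The optimised structure has N1-C2 measuring 2.25 Å at the transition state. The forecast of 2.35 Å for N1-C2 was 0.10 Å too long, which counts as a hit. Its counterpart on the other side of the ring shows N7-C4 measuring 2.15 Å. The forecast of 2.15 Å for N7-C4 was exactly right, which counts as a hit. Set the pair side by side and you get this: N7-C4 at the transition state, 2.15 Å, is shorter than N1-C2, 2.25 Å. Where do these bonds end up? The finished ring has N1-C2 measuring 1.37 Å at the product end of the path and N7-C4 measuring 1.37 Å.

Length is one measure of a bond, and bond order is another. For what comes next, note that the bond orders are of Wiberg's kind, in the IAO basis and the charges are IAO charges, at B3LYP-D3(BJ)/def2-SVP. The saddle point carries N1-C2 with a bond order of 0.25 at the transition state and N7-C4 with a bond order of 0.30. Along the azide chain you find N1-N9 with a bond order of 1.42 and N9-N7 with a bond order of 2.15, and the alkyne unit has C2-C4 with a bond order of 2.44.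

How far have the new bonds come, then? N1-C2 has made 21% of its change in bond order, and N7-C4 has made 23% of its change in bond order. Put as one figure, the two forming bonds have made 22% of their change in bond order on average. Compare the two directly: at the transition state, N7-C4 and N1-C2 are about equally far along, and the calculation has a synchronicity of 0.94 at the transition state. The path runs in one stage. The blind forecast that the transition state would be central does not hold: this is an early transition state.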